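The first thought on seeing `CCC[NH2+:9][BH3-:1].CC(C)(Br)[CH:2]=[O:6]>>CCC[NH:9][BH2:1].CC(C)(Br)[CH2:2][OH:6]` would be of boron and nitrogen each handing a hydrogen across to the carbonyl group in one motion. As drawn, from left to right, this step is a transfer of two hydrogens from an amine borane to a carbonyl group. Partner A is `[BH3-:1][NH2+:9]CCC`, which bears B1, H1, H9 and N9, and partner B is `CC(C)(Br)[CH:2]=[O:6]`, which bears C2 and O6.

In the drawn structures, B1 bears H1, and N9 bears H9 and a propyl chain. C2 is double-bonded to O6 and joined to a carbon that carries two methyl groups and a bromine. On the product side, the former H1 sits on C2 and the former H9 sits on O6. Two bonds form, H1-C2 and H9-O6, and two break, B1-H1 and H9-N9, while C2-O6 drops to a single bond.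

The forecaster reasoned that the hydride transfer should lead; it argued that the B1-H1 bond was polarised toward hydrogen and that C2 was electrophilic. The proton on N9 was thought to wait, since O6 should become strongly basic only once the incoming hydride had put negative charge on it. At the transition state the forecaster expected H1-C2 to be partly made and H9-N9 to be only mildly stretched. The forecaster reasoned that the bromine would make C2 more electrophilic and lower the barrier a little. The forecaster thought that the groups next to C2 would partly offset this by impeding the approach of the boron end. The propyl chain on N9 was thought to help by strengthening the hydride character on boron. From the balance of these effects the forecaster inferred a figure for the barrier. The forecaster concluded that the transition state should be early because the hydride transfer would be only partway complete, the proton transfer would have barely begun and the overall reaction should release energy.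

In the calculation, the transition state has a single imaginary frequency of 460i cm-1. Along the path the bonds change in one stage. The new bond on C2 ends up as H1-C2 measuring 1.11 Å at the product end of the path, and the optimised saddle structure has H1-C2 measuring 1.39 Å at the transition state. The forecast of 1.45 Å for H1-C2 turned out 0.06 Å too long, which counts as a hit. The hydrogen on nitrogen starts with H9-N9 measuring 1.03 Å at the reactant end of the path and reaches H9-N9 measuring 1.10 Å at the transition state. The forecast of 1.12 Å for H9-N9 turned out 0.02 Å too long, which counts as a hit. The bond that H1 leaves goes from B1-H1 measuring 1.23 Å at the reactant end of the path to B1-H1 measuring 1.36 Å at the transition state. The bond that H9 makes stands at H9-O6 measuring 1.47 Å and ends at H9-O6 measuring 0.97 Å at the product end of the path. Of the stretching of the four forming and breaking bonds in the imaginary mode, H1-C2 makes up 54%, while of the stretching of the four forming and breaking bonds in the imaginary mode, H9-N9 makes up 6%.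

The frontier orbitals of the two partners come next. Partner A has the HOMO of partner A at -7.3 eV at B3LYP-D3(BJ)/def2-SVP, and partner B has the LUMO of partner B at -1.1 eV at B3LYP-D3(BJ)/def2-SVP. The gap from the HOMO of partner B to the LUMO of partner A at B3LYP-D3(BJ)/def2-SVP, 7.8 eV, is larger than the gap from the HOMO of partner A to the LUMO of partner B at B3LYP-D3(BJ)/def2-SVP, 6.1 eV.

For the energies, unless something else is named, barriers are counted from the separated molecules and given in electronic energy, in the gas phase, at B3LYP-D3(BJ)/def2-TZVP//B3LYP-D3(BJ)/def2-SVP. The whole step comes to a -23.5 kcal/mol reaction energy between the separate, relaxed molecules of the two sides, in electronic energy at B3LYP-D3(BJ)/def2-TZVP//B3LYP-D3(BJ)/def2-SVP in the gas phase. Reaching the transition state has its price in each partner: the electronic distortion energy of partner A at B3LYP-D3(BJ)/def2-SVP in the gas phase, 15.0 kcal/mol, is smaller than that of partner B, 17.6 kcal/mol. Set against this stands an electronic interaction energy of -36.3 kcal/mol between the two distorted partners at the transition state at B3LYP-D3(BJ)/def2-SVP in the gas phase. The barrier comes in two counts. One is an 8.2 kcal/mol barrier above the complex of the two partners, in electronic energy at B3LYP-D3(BJ)/def2-TZVP//B3LYP-D3(BJ)/def2-SVP in the gas phase. The other is a 0.7 kcal/mol barrier above the separated molecules, in electronic energy at B3LYP-D3(BJ)/def2-TZVP//B3LYP-D3(BJ)/def2-SVP in the gas phase. The blind forecast of 18.0 kcal/mol for the barrier in electronic energy above the separated molecules at B3LYP-D3(BJ)/def2-TZVP//B3LYP-D3(BJ)/def2-SVP in the gas phase turned out 17.3 kcal/mol too high.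

The electrons remain to be followed. Charges are IAO charges and bond orders are Wiberg bond orders in the IAO basis, at B3LYP-D3(BJ)/def2-SVP. Partner A has given up 0.29 e of charge at the transition state, and partner B has taken up 0.29 e of charge at the transition state. The charge at boron runs from -0.35 e on B1 at the reactant end of the path to -0.17 e on B1 at the transition state. The charge at the carbonyl carbon runs from 0.29 e on C2 at the reactant end of the path to 0.19 e on C2 at the transition state.

The bond orders then tell how far each change has come. The bond order of H9-O6 at the transition state, 0.22, is smaller than that of H1-C2, 0.41, and the bond order of B1-H1 at the transition state, 0.53, is smaller than that of H9-N9, 0.67. Alongside these stand a bond order of 1.43 for C2-O6 at the transition state and a bond order of 0.89 for B1-N9. H1-C2 stands at 43% of its change in bond order, and B1-H1 stands at 45% of its change in bond order. H9-O6 stands at 22% of its change in bond order, and H9-N9 stands at 21% of its change in bond order. Along the path H9-O6 and H9-N9 change together. The structure has a synchronicity of 0.77 at the transition state, and the four forming and breaking bonds have made 33% of their change in bond order on average at the transition state. The blind forecast that the transition state would be early holds: this is an early transition state.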